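What the forecaster saw were the structures of the step and the two bonds that change; what it did not see was any number from the calculation. The step as drawn is `[CH2:3](CCC[N:1](C1CCN(CC1)Cc1ccc(cc1F)Cl)C/C1CCCCCC\C=1)[Br:5]>>C1CCCCC/C=C\1C[N+:1]1(C2CCN(Cc3ccc(cc3F)Cl)CC2)CCC[CH2:3]1.[Br-:5]`. The change drawn is a displacement of bromide by an amine of the same chain, which closes a ring. In the reactant, N1 is a tertiary amine nitrogen bonded to a carbon of a piperidine ring, to a methylene group on a cyclooctene ring, and to a four-carbon chain whose terminal carbon C3 carries Br5. The piperidine nitrogen bears a benzyl group with fluorine and chlorine on its ring. N1-C3 forms and C3-Br5 breaks. N1 bears a formal positive charge in the product, beside a bromide anion. The product holds a five-membered ammonium ring.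

The forecaster reasoned that two neutral ends would become a cation and an anion, with only the attraction between bromide and the forming ammonium centre to help. It reasoned that bromide would have to carry much of the negative charge at the transition state, so C3-Br5 should be stretched well beyond its normal length. The forecaster expected N1-C3 to be fairly advanced there, and that bond should be longer than a normal ammonium bond. For the barrier, the forecaster argued that the tether would remove the cost of bringing two partners together. It thought that closing a five-membered ring would carry a small penalty and freeze only a few rotors. The short chain should keep the nitrogen-carbon-bromine angle somewhat below linear, at a small cost. The forecaster thought that the groups on N1 would hinder it as a nucleophile, while alkyl substitution there should raise its nucleophilicity. The forecaster judged that intermolecular analogues would have high barriers, and it expected only a small entropic addition here.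

Both energies and geometries were produced by a neural network potential named OrbMol v2. Throughout, barriers start from the starting minimum, in gas-phase free energy (298 K, 1 atm, Grimme's treatment of low modes), unless noted. The ring closure comes with a 6.2 kcal/mol reaction energy between the minima at either end, with the products together as an ion pair. The computation returns a barrier that comes to 28.9 kcal/mol. The blind guess of 24.0 kcal/mol for the barrier was 4.9 kcal/mol too low. The barrier comes from one starting conformer.

Now the geometry. Wiberg bond orders were taken from GFN2-xTB. The saddle point shows N1-C3 with a bond order of 0.33 at the transition state, beside C3-Br5 with a bond order of 0.55. The reactant has C3-Br5 measuring 1.95 Å in the path's first minimum, and the transition state structure has C3-Br5 measuring 2.49 Å at the transition state. The forecast of 2.55 Å for C3-Br5 lay 0.06 Å too long. The ammonium ring of the product has an N1-C3 length of 1.53 Å at the path's product end, and the computed saddle point shows N1-C3 at 2.04 Å at the transition state. The guess of 2.05 Å for N1-C3 proved 0.01 Å too long. The potential was built to copy ωB97M-V/def2-TZVPD. The uphill reaction energy belongs to the gas phase. A polar solvent stabilises the ammonium and bromide ions, and there such a ring closure runs downhill.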